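The question: what is meant by the barrier of this step, when one saddle point can be quoted as several numbers? The reaction as drawn is `C1CC1[N+:5](=[CH2:9])[O-:3].C[C:4]#[C:6]c1ccccn1>>C[C:4]1=[C:6](c2ccccn2)[CH2:9][N:5](C2CC2)[O:3]1`. In the nitrone `[CH2:9]=[N+:5]([O-:3])C1CC1`, N5 carries the cyclopropyl group and is bonded to O3, which bears the formal negative charge. C9 is a methylene end with no substituent, joined to N5 by a double bond, and N5 bears the formal positive charge. In the alkyne `C[C:4]#[C:6]c1ccccn1`, C4 carries a methyl group and C6 carries a pyridyl ring, attached through the ring carbon next to the ring nitrogen. Two bonds form, C9-C6 and O3-C4, and they close a ring of five atoms that holds O3, N5, C9, C6 and C4. C9-N5 drops to a single bond. C6-C4 goes from a triple bond to a double bond. As drawn, from left to right, this step is a 1,3-dipolar cycloaddition of a nitrone to an alkyne.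

The forecaster reasoned that bending the linear alkyne would cost more than pyramidalising an alkene. It thought the methyl group on C4 would hinder the forming O3-C4 bond. The forecaster expected help from the unsubstituted C9 and from the pyridyl ring, which should narrow the frontier gap. It expected no penalty from the orientation as drawn. The forecaster reasoned that turning the triple bond into a double bond and two sigma bonds should be exothermic. It thought the energy released should exceed that of the corresponding alkene case. It expected the lost nitrone conjugation to be set against a conjugated double bond gained next to the pyridyl ring.

The height of the climb comes next. Here the level is ωB97M-V/def2-TZVP//B3LYP-D3(BJ)/def2-SVP in the gas phase, energies are told in electronic energy and a barrier is measured from the separated molecules, save where something else is named. The calculation gives a 12.6 kcal/mol barrier in electronic energy above the separated molecules at ωB97M-V/def2-TZVP//B3LYP-D3(BJ)/def2-SVP in the gas phase. The blind forecast of 15.0 kcal/mol for the barrier in electronic energy above the separated molecules at ωB97M-V/def2-TZVP//B3LYP-D3(BJ)/def2-SVP in the gas phase came out 2.4 kcal/mol too high.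

On the geometries optimised at B3LYP-D3(BJ)/def2-SVP, the saddle point's and those of the minima on both sides, the barrier in electronic energy above the separated molecules in the gas phase comes to 7.9 kcal/mol at B3LYP-D3(BJ)/def2-SVP, 12.5 kcal/mol at B3LYP-D3(BJ)/def2-TZVP, 12.7 kcal/mol at M06-2X/6-311+G(d,p) and 12.6 kcal/mol at ωB97M-V/def2-TZVP. Measured against the level of the geometries, going from B3LYP-D3(BJ)/def2-SVP to B3LYP-D3(BJ)/def2-TZVP//B3LYP-D3(BJ)/def2-SVP, in electronic energy in the gas phase, raises the barrier, counted from the separated molecules, by 4.6 kcal/mol. In the same comparison, going from B3LYP-D3(BJ)/def2-SVP to M06-2X/6-311+G(d,p)//B3LYP-D3(BJ)/def2-SVP, in electronic energy in the gas phase, raises the barrier, counted from the separated molecules, by 4.8 kcal/mol.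

Four continuum treatments remain, two for each of two solvents. Going from the gas phase to a conductor-like polarizable continuum model of acetonitrile at B3LYP-D3(BJ)/def2-SVP, in electronic energy, raises the barrier, counted from the separated molecules, by 4.9 kcal/mol. Next, going from the gas phase to the SMD (solvation model based on density) continuum model of acetonitrile at B3LYP-D3(BJ)/def2-SVP, in electronic energy, raises the barrier, counted from the separated molecules, by 4.6 kcal/mol. For the second solvent, going from the gas phase to a conductor-like polarizable continuum model of toluene at B3LYP-D3(BJ)/def2-SVP, in electronic energy, raises the barrier, counted from the separated molecules, by 2.6 kcal/mol. Alongside it, going from the gas phase to the SMD (solvation model based on density) continuum model of toluene at B3LYP-D3(BJ)/def2-SVP, in electronic energy, raises the barrier, counted from the separated molecules, by 2.6 kcal/mol.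

Last comes the place where the step leads. The path ends with a reaction energy of -44.9 kcal/mol in electronic energy between the minima at the two ends of the path at ωB97M-V/def2-TZVP//B3LYP-D3(BJ)/def2-SVP in the gas phase. The calculation also gives a reaction energy of -41.7 kcal/mol in electronic energy between the minima at the two ends of the path at B3LYP-D3(BJ)/def2-SVP in the gas phase. The step shows a reaction energy of -55.2 kcal/mol in electronic energy between the separate, relaxed molecules of the two sides at ωB97M-V/def2-TZVP//B3LYP-D3(BJ)/def2-SVP in the gas phase. The blind forecast of -40.0 kcal/mol for the reaction energy in electronic energy between the separate, relaxed molecules of the two sides at ωB97M-V/def2-TZVP//B3LYP-D3(BJ)/def2-SVP in the gas phase came out 15.2 kcal/mol too high.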